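`C[N:7]([NH:1]N)[CH2:6][CH:4](C)C`

On the reactant, N7 carries a methyl group and the methylene carbon C6, and N1 next to it carries H1 and a terminal amino group: `C[N:7]([NH:1]N)[CH2:6][CH:4](C)C>>C/[N+:7](=[N:1]/N)[CH2-:6].C[CH2:4]C`. Sorted by what happens to the bonds, this step stands with steps that start from one molecule, from a public data set, recomputed alike, in which likewise a carbon-hydrogen bond forms, a carbon-carbon bond breaks, a hydrogen-nitrogen bond breaks and a nitrogen-nitrogen single bond becomes a double bond. In the steps of one class the same bonds change and the same ones share an atom; the members have at most 10 non-hydrogen atoms. The three nitrogen atoms of `C[CH:4](C)[CH2:6][N:7](C)[NH:1]N` form an open chain joined by single bonds. C6 links N7 to C4, the methine carbon of an isobutyl group, which bears two methyl groups. Two molecules result from the step. C4-C6 breaks, and the fragment holding C4 becomes propane, `C[CH2:4]C`. N1-H1 breaks and C4-H1 forms, placing H1 on the carbon that has lost C6. At the saddle point, C4, C6, N7, N1 and H1 form a ring of five reacting atoms. N7-N1 rises to a double bond. In the other product, `[CH2-:6]/[N+:7](C)=[N:1]\N`, C6 is a methylene end with a formal negative charge, N7 bears a formal positive charge, and N1 bears the amino group and no hydrogen. Electronic energies in the gas phase, barriers from the minimum at the reactant end of the path; both levels on geometries from B3LYP-D3(BJ)/def2-SVP. This step's barrier reads 75.5 kcal/mol at M06-2X/def2-TZVP and 75.9 kcal/mol at ωB97M-V/def2-TZVP, a move by +0.4 kcal/mol. In its class, 57 steps computed alike, the same change comes to 0.0 kcal/mol in the median and to between -0.5 kcal/mol and +0.4 kcal/mol in eight of ten: this step lies at the upper edge of that span. The class's median move, 0.0 kcal/mol, is small: what counts on a next step of this class computed alike is the allowance: the barrier at M06-2X/def2-TZVP with the median added came within 0.5 kcal/mol of the barrier at ωB97M-V/def2-TZVP in eight of ten or more of these steps. Left as it stands, this step's 75.5 kcal/mol at M06-2X/def2-TZVP lies 0.4 kcal/mol from its barrier at ωB97M-V/def2-TZVP; once the median is added the distance is 0.4 kcal/mol (the sum: 75.5 kcal/mol): within the allowance. The 57 steps counted include this step.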